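`C[C:4]1(C)[CH:1]=[CH:7][CH:8]=[C:2]([N+](=O)[O-])[S:9]1`

How high is the barrier of the step drawn below, and how does that figure depend on the kind of energy and on the point from which it is counted?

The two methyl groups sit on C4, the saturated ring carbon bonded to S9, and the nitro group sits on C2, the other ring neighbour of S9. The reaction as drawn is `C[C:4]1(C)[CH:1]=[CH:7][CH:8]=[C:2]([N+](=O)[O-])[S:9]1>>C[C:4](C)=[CH:1]/[CH:7]=[CH:8]\[C:2]([N+](=O)[O-])=[S:9]`. As drawn, from left to right, this step is a six-electron ring opening of a 2H-thiopyran, in which the bond from sulfur to the saturated ring carbon breaks, to an open-chain thiocarbonyl compound with a cis middle double bond. Reading the two structures, S9-C4 breaks, S9-C2 rises to a double bond, C4-C1 and C7-C8 each rise to a double bond, and C1-C7 and C8-C2 each drop to a single bond.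

From the structures one would expect the barrier to come from the partial loss of the carbon-sulfur single bond. The forecaster reasoned that the two methyl groups would ease that loss by supporting positive character at C4. The forecaster argued that a carbon-sulfur double bond would be intrinsically weak, so trading the single bond for it should be a net uphill exchange. The nitro group on C2 should make the thiocarbonyl less stable. The forecaster concluded that the open form would lie above the ring and that the new alkene at C4 would narrow the gap.

To fix the terms, unless the sentence names something else, read every energy as electronic energy at ωB97M-V/def2-TZVP on geometries from B3LYP-D3(BJ)/def2-SVP in the gas phase and every barrier as measured from the reactant at its lowest located minimum. The starting figure for the saddle point is a barrier that comes to 32.4 kcal/mol in electronic energy above the reactant at its lowest located minimum at ωB97M-V/def2-TZVP//B3LYP-D3(BJ)/def2-SVP in the gas phase. On the height of the saddle point, the blind forecast of 26.0 kcal/mol for the barrier in electronic energy above the reactant at its lowest located minimum at ωB97M-V/def2-TZVP//B3LYP-D3(BJ)/def2-SVP in the gas phase came out 6.4 kcal/mol too low.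

Next in the sequence of energies comes a barrier that comes to 30.9 kcal/mol in electronic energy with zero-point energy above the reactant at its lowest located minimum at ωB97M-V/def2-TZVP//B3LYP-D3(BJ)/def2-SVP in the gas phase. Enthalpy then yields a barrier that comes to 31.0 kcal/mol in enthalpy above the reactant at its lowest located minimum at ωB97M-V/def2-TZVP//B3LYP-D3(BJ)/def2-SVP in the gas phase. For free energy the calculation has a barrier that comes to 30.4 kcal/mol in free energy (harmonic, 1 atm) above the reactant at its lowest located minimum at ωB97M-V/def2-TZVP//B3LYP-D3(BJ)/def2-SVP in the gas phase.

The treatment of low modes after Grimme gives each vibration an entropy between that of a harmonic oscillator and that of a free rotor, closer to the rotor the softer the vibration, while zero-point energy and enthalpy stay harmonic. With that treatment the saddle point stands at a barrier that comes to 30.6 kcal/mol in free energy (low modes after Grimme, 1 atm) above the reactant at its lowest located minimum at ωB97M-V/def2-TZVP//B3LYP-D3(BJ)/def2-SVP in the gas phase.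

The other standard state gives a barrier that comes to 30.4 kcal/mol in free energy (harmonic, 1 M) above the reactant at its lowest located minimum at ωB97M-V/def2-TZVP//B3LYP-D3(BJ)/def2-SVP in the gas phase. Its counterpart with the treatment of low modes is a barrier that comes to 30.6 kcal/mol in free energy (low modes after Grimme, 1 M) above the reactant at its lowest located minimum at ωB97M-V/def2-TZVP//B3LYP-D3(BJ)/def2-SVP in the gas phase.

The count can also start at the end of the path itself, which yields a barrier that comes to 32.4 kcal/mol in electronic energy above the minimum at the reactant end of the path at ωB97M-V/def2-TZVP//B3LYP-D3(BJ)/def2-SVP in the gas phase.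

The step ends at the open-chain product. The two species show a reaction energy of 20.4 kcal/mol in electronic energy between the reactant and the product, each at its lowest located minimum at ωB97M-V/def2-TZVP//B3LYP-D3(BJ)/def2-SVP in the gas phase. The blind forecast of 6.0 kcal/mol for the reaction energy in electronic energy between the reactant and the product, each at its lowest located minimum at ωB97M-V/def2-TZVP//B3LYP-D3(BJ)/def2-SVP in the gas phase came out 14.4 kcal/mol too low. The path ends show a reaction energy of 24.3 kcal/mol in electronic energy between the minima at the two ends of the path at ωB97M-V/def2-TZVP//B3LYP-D3(BJ)/def2-SVP in the gas phase. The same ends have a reaction energy of 18.1 kcal/mol in electronic energy between the minima at the two ends of the path at B3LYP-D3(BJ)/def2-SVP in the gas phase.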